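`[CH:6]#[N+:4][O-:9].CCC[C:8]#[N:3]`

Let us put the ring on the board: five atoms, C6, N4, O9, C8 and N3, in that order around the circle, with N3 closing back onto C6. The reaction as drawn is `[CH:6]#[N+:4][O-:9].CCC[C:8]#[N:3]>>CCC[c:8]1[o:9][n:4][cH:6][n:3]1`. The step drawn here, read from left to right, is a 1,3-dipolar cycloaddition of a nitrile oxide to a cyano group. Partner A is `[CH:6]#[N+:4][O-:9]`, which bears N4, C6 and O9, and partner B is `CCC[C:8]#[N:3]`, which bears N3 and C8.

What has to happen? C6-N3 forms and O9-C8 forms, and that closes the ring. As drawn, C6-N4 and N3-C8 are triple bonds, while N4 carries a formal positive charge and O9 a formal negative one. The product carries no formal charges. The propyl chain sits on C8, right at one reacting atom, and C6 bears only its hydrogen.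

That leaves us with some open questions. How long are the new bonds at the saddle point? Which of the two changes sooner? Which partner gives electrons, and what does it cost to bend each one into shape?

Take the geometry. The optimised saddle point has a single imaginary frequency of 454i cm-1, and its forming bonds span 2.00 Å for C6-N3 and 2.31 Å for O9-C8 at the transition state. In the finished ring we find C6-N3 measuring 1.37 Å at the product end of the path and O9-C8 measuring 1.34 Å.

How far has each bond come? We need a convention here: by bond order is meant the Wiberg bond order in the IAO basis, by charge the IAO charge, at B3LYP-D3(BJ)/def2-SVP. The saddle point has C6-N3 with a bond order of 0.35 at the transition state and O9-C8 with a bond order of 0.20. Among the bonds the partners bring along, we read N4-O9 with a bond order of 1.37, C6-N4 with a bond order of 2.15 and N3-C8 with a bond order of 2.61. On average the two forming bonds stand at 22% of their change in bond order, and the saddle point is early. On the sequence, along the path C6-N3 changes before O9-C8. The path runs in one stage.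

Now, which way does charge move? Partner B has given up 0.05 e of charge at the transition state, and partner A has taken up 0.05 e of charge at the transition state.

Let us turn to the energies. Here the level is ωB97M-V/def2-TZVP//B3LYP-D3(BJ)/def2-SVP in the gas phase, energies are told in free energy (harmonic, 1 atm) and a barrier is measured from the complex of the two partners, save where something else is named. How high is the climb to the saddle point? The calculation gives a 24.4 kcal/mol barrier above the complex of the two partners, in free energy (harmonic, 1 atm) at ωB97M-V/def2-TZVP//B3LYP-D3(BJ)/def2-SVP in the gas phase.

And what about the bending of each partner? The 22.6 kcal/mol of electronic energy to distort partner A, the 2.9 kcal/mol of electronic energy to distort partner B and the electronic interaction energy of -12.5 kcal/mol between them add up to the barrier of 13.0 kcal/mol in electronic energy above the separated molecules at B3LYP-D3(BJ)/def2-SVP in the gas phase.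

Where does the step end? The path closes with a reaction energy that comes to -45.3 kcal/mol between the minima at the two ends of the path, in free energy (harmonic, 1 atm) at ωB97M-V/def2-TZVP//B3LYP-D3(BJ)/def2-SVP in the gas phase.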